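`CCC/[C:6](C)=[S+:4]/[O-:2].COC(=O)C[C:8]#[CH:9]>>CCC[C@:6]1(C)[S:4][O:2][CH:9]=[C:8]1CC(=O)OC`

`CCC/[C:6](C)=[S+:4]/[O-:2].CC(C)[C:8]#[CH:9]>>CCC[C@@:6]1(C)[S:4][O:2][CH:9]=[C:8]1C(C)C`

Taken from left to right as drawn, the one reaction is a 1,3-dipolar cycloaddition of a sulfine (a thiocarbonyl oxide) to an alkyne and so is the other.

The single change between the two structures is the group on C8: a (methoxycarbonyl)methyl group in the (methoxycarbonyl)methyl member, an isopropyl group in the isopropyl member. On the left-hand side of each reaction stand two molecules. One is the same sulfine in both members: C6 carries a methyl and a propyl group and is double-bonded to S4, and S4 carries O2, with a positive formal charge on S4 and a negative one on O2. The other is a terminal alkyne with the triple bond C8-C9, and C9 bears hydrogen. On the right-hand side stands one molecule, a five-membered ring of C6, S4, O2, C9 and C8, with no formal charges. Its new bonds are C6-C8 and O2-C9. What is gone is the double bond C6-S4, now a single bond, and the triple bond C8-C9, now a double bond. The changed group stands directly on C8, an atom whose bonds change: on the left at the inner alkyne carbon, on the right at the ring carbon joined to C6 and C9. In the (methoxycarbonyl)methyl member a methylene carbon is attached to C8, and the ester group stands on that methylene carbon. In the isopropyl member the atom attached to C8 is the central carbon of the isopropyl group, which carries two methyl groups.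

Which member has the lower, that is the more negative, reaction energy is said only for differences above 1.0 kcal/mol; a reaction energy is, for both members, the difference between the separate, relaxed molecules of the two sides, left-hand side subtracted from right-hand side; reactants and products keep their gas-phase structures, and the solvent model is applied to these in a single-point calculation; the reaction energies compared are electronic ones, from the single level B3LYP-D3(BJ)/def2-SVP.

For the reaction energy in the gas phase the calculation returns -62.2 kcal/mol for the (methoxycarbonyl)methyl member and -56.7 kcal/mol for the isopropyl member: the (methoxycarbonyl)methyl member is lower in reaction energy by 5.5 kcal/mol.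

In a conductor-like polarizable continuum model of acetonitrile the reaction energy of the (methoxycarbonyl)methyl member is -55.7 kcal/mol and that of the isopropyl member -51.7 kcal/mol; the difference comes to 4.0 kcal/mol, and the lower value belongs to the (methoxycarbonyl)methyl member.

On paper, the isopropyl member's reaction forwards and the (methoxycarbonyl)methyl member's backwards add up to an exchange, whose energy is the isopropyl member's reaction energy less the (methoxycarbonyl)methyl member's.

Putting the conductor-like model of acetonitrile in place of the gas phase shifts the (methoxycarbonyl)methyl member's reaction energy by +6.5 kcal/mol and the isopropyl member's by +5.0 kcal/mol: the difference goes from +5.5 kcal/mol to +4.0 kcal/mol, a change of 1.5 kcal/mol.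

From 461 reactions of this class 566 pairs were formed and counted: this change of medium shifts a reaction energy by 4.7 kcal/mol and the difference within a pair by 0.5 kcal/mol, median sizes; in eight pairs out of ten the difference changes by at most 1.0 kcal/mol; 435 pairs can be ranked in the gas phase, and in the conductor-like model of acetonitrile the ranking is unchanged in 411, reversed in 1 and lost, as too close, in 23; this pair is part of that count.

If a further pair from the class is to be judged, the difference in the gas phase is kept as the estimate in the conductor-like model of acetonitrile, with 1.0 kcal/mol either way covering eight cases out of ten; the ranking is kept in 411 of 435 ranked pairs; single reaction energies are shifted at least twice as much, 4.7 kcal/mol against 0.5 kcal/mol in the median; agreement between the two settings is counted; the accuracy of the continuum model is a separate matter.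

This pair: a change of 1.5 kcal/mol in the difference, outside the 1.0 kcal/mol that covers eight pairs in ten; the ranking is the same both times: the (methoxycarbonyl)methyl member lies lower in the gas phase and in the conductor-like model of acetonitrile.

How often such an estimate holds was counted on some computed cases of the class; for further cases it may hold less often.

A basis as small as def2-SVP describes oxidised sulfur poorly. The gas-phase reaction energies are better taken from ωB97M-V/def2-TZVP, which on the same geometries gives -49.8 kcal/mol for the (methoxycarbonyl)methyl member and -45.3 kcal/mol for the isopropyl member.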